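A: Start with the drawn reactant, `[H]/[N:6]=[CH:9]/N(C=O)[CH3:5]`. The central nitrogen carries three groups: a formyl group, the methyl carbon C5 with its hydrogen H5, and the carbon C9, which is doubly bonded to the imine nitrogen N6. N6 holds one hydrogen of its own.

B: And the product?

A: `O=C[N+](=[CH:9][NH2:6])[CH2-:5]`. H5 has left the methyl carbon and sits on N6. C5-H5 breaks and N6-H5 forms in the same step. C9-N6 drops to a single bond. As drawn, the central nitrogen now bears a positive formal charge and a double bond to C9, and C5 is a methylene end with a negative formal charge.

B: Then a neutral molecule turns into one with two formal charges, separated by one bond. The formyl group stays as it is?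

A: As drawn, yes; it is attached to the central nitrogen on both sides of the arrow.

B: Where do the geometries come from?

A: The saddle point and the minima on both sides were optimised at B3LYP-D3(BJ)/def2-SVP. The other two levels are single points on those structures.

B: Then I have three questions. How high is the barrier for moving H5 from C5 to N6? What does each of the other levels give for it? And what does the product cost against the reactant?

A: The convention comes before any energy: energies are given in electronic energy at B3LYP-D3(BJ)/def2-SVP in the gas phase, unless something else is named, and a barrier is counted from the minimum at the reactant end of the path.

B: Good. The barriers, then.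

A: For this hydrogen transfer, with the saddle point and the minima on both sides kept as optimised at B3LYP-D3(BJ)/def2-SVP, the barrier in electronic energy above the minimum at the reactant end of the path in the gas phase comes to 54.0 kcal/mol at B3LYP-D3(BJ)/def2-SVP, 56.6 kcal/mol at M06-2X/def2-TZVP and 56.5 kcal/mol at ωB97M-V/def2-TZVP.

B: Now the reaction energies, level by level.

A: At the geometry's own level the calculation finds a 53.0 kcal/mol reaction energy in electronic energy between the minima at the two ends of the path at B3LYP-D3(BJ)/def2-SVP in the gas phase. The next level yields a 54.6 kcal/mol reaction energy in electronic energy between the minima at the two ends of the path at M06-2X/def2-TZVP//B3LYP-D3(BJ)/def2-SVP in the gas phase. The third one comes out with a 55.9 kcal/mol reaction energy in electronic energy between the minima at the two ends of the path at ωB97M-V/def2-TZVP//B3LYP-D3(BJ)/def2-SVP in the gas phase.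

B: And the shifts of the barrier, in the same order of levels?

A: For the second level, set against B3LYP-D3(BJ)/def2-SVP, M06-2X/def2-TZVP//B3LYP-D3(BJ)/def2-SVP raises the barrier, counted from the minimum at the reactant end of the path, by 2.6 kcal/mol, both in electronic energy in the gas phase.

B: And for the third?

A: Here, set against B3LYP-D3(BJ)/def2-SVP, ωB97M-V/def2-TZVP//B3LYP-D3(BJ)/def2-SVP raises the barrier, counted from the minimum at the reactant end of the path, by 2.4 kcal/mol, both in electronic energy in the gas phase.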